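Student: How high is the barrier for this step, and how far does that number differ from one level of theory to the next?

Tutor: Begin with the ring of atoms in which the bonds change, and read it off the reaction as drawn: `C[C:8](C#N)=[N+:6]=[N-:9].CC/[CH:4]=[N:3]/C>>CC[C@@H:4]1[C@:8](C)(C#N)[N:6]=[N:9][N:3]1C`. At the saddle point the reacting atoms form a ring of five: C8, N6, N9, N3 and C4. Now look at what each molecule brings to that ring. On the left, C8 carries a methyl group and the cyano group and is joined to N6, the middle nitrogen of the diazo unit, with N9 at its end. In the other molecule, C4 bears an ethyl group and a hydrogen and is doubly bonded to N3, which bears a methyl group. Two new bonds appear on the right: C8-C4 forms and N9-N3 forms. C8-N6 drops to a single bond, and C4-N3 drops to a single bond. The product is a five-membered ring of C4, C8, N6, N9 and N3. The step drawn here, read from left to right, is a 1,3-dipolar cycloaddition of a diazo compound to an imine.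

Two questions are open. How high is the barrier, and where does the product stand against the starting molecules? The saddle point and the minima on both sides were optimised at B3LYP-D3(BJ)/def2-SVP, and every other level here is a single point on those geometries. The setting, unless another is named: electronic energy, B3LYP-D3(BJ)/def2-SVP, the gas phase, with a barrier measured from the separated molecules. The calculation gives a 19.7 kcal/mol barrier in electronic energy above the separated molecules at B3LYP-D3(BJ)/def2-SVP in the gas phase. For the two sides of the step it gives a -23.0 kcal/mol reaction energy in electronic energy between the separate, relaxed molecules of the two sides at B3LYP-D3(BJ)/def2-SVP in the gas phase.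

What do these two numbers become if the density functional stays and the basis set changes? That single point brings a 17.0 kcal/mol barrier in electronic energy above the separated molecules at B3LYP-D3(BJ)/6-31G(d)//B3LYP-D3(BJ)/def2-SVP in the gas phase. The two sides now stand at a -24.6 kcal/mol reaction energy in electronic energy between the separate, relaxed molecules of the two sides at B3LYP-D3(BJ)/6-31G(d)//B3LYP-D3(BJ)/def2-SVP in the gas phase. From B3LYP-D3(BJ)/def2-SVP to B3LYP-D3(BJ)/6-31G(d)//B3LYP-D3(BJ)/def2-SVP the barrier, counted from the separated molecules, falls by 2.7 kcal/mol; both barriers are in electronic energy in the gas phase.

And if that basis set stays and the density functional changes? This time the saddle point comes out with a 20.0 kcal/mol barrier in electronic energy above the separated molecules at M06-2X/6-31G(d)//B3LYP-D3(BJ)/def2-SVP in the gas phase. The product side shows a -29.5 kcal/mol reaction energy in electronic energy between the separate, relaxed molecules of the two sides at M06-2X/6-31G(d)//B3LYP-D3(BJ)/def2-SVP in the gas phase. From B3LYP-D3(BJ)/def2-SVP to M06-2X/6-31G(d)//B3LYP-D3(BJ)/def2-SVP the barrier, counted from the separated molecules, moves by 0.3 kcal/mol: the two values count as about the same; both barriers are in electronic energy in the gas phase.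

The next level differs from the geometry's own in density functional and in basis set at once. Here the step has a 20.2 kcal/mol barrier in electronic energy above the separated molecules at PBE0-D3(BJ)/def2-TZVP//B3LYP-D3(BJ)/def2-SVP in the gas phase. Its two sides are separated by a -27.9 kcal/mol reaction energy in electronic energy between the separate, relaxed molecules of the two sides at PBE0-D3(BJ)/def2-TZVP//B3LYP-D3(BJ)/def2-SVP in the gas phase. From B3LYP-D3(BJ)/def2-SVP to PBE0-D3(BJ)/def2-TZVP//B3LYP-D3(BJ)/def2-SVP the barrier, counted from the separated molecules, moves by 0.5 kcal/mol: the two values count as about the same; both barriers are in electronic energy in the gas phase.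

One level remains, which uses the basis set of the geometry's own level with another density functional. For the saddle point it gives a 22.6 kcal/mol barrier in electronic energy above the separated molecules at ωB97X-D/def2-SVP//B3LYP-D3(BJ)/def2-SVP in the gas phase. For the two sides it gives a -30.5 kcal/mol reaction energy in electronic energy between the separate, relaxed molecules of the two sides at ωB97X-D/def2-SVP//B3LYP-D3(BJ)/def2-SVP in the gas phase. From B3LYP-D3(BJ)/def2-SVP to ωB97X-D/def2-SVP//B3LYP-D3(BJ)/def2-SVP the barrier, counted from the separated molecules, rises by 2.9 kcal/mol; both barriers are in electronic energy in the gas phase.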